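Two groups sit on the reacting carbons of the reaction `CC(C)C[C:4]1=[C:5](Cl)[CH2:6][S:9](=O)(=O)[CH2:7]1>>CC(C)C[C:4]([C:5](Cl)=[CH2:6])=[CH2:7].O=[S:9]=O`: an isobutyl group on C4 and a chlorine atom on C5, the two ends of the ring double bond. The step drawn here, read from left to right, is a cheletropic loss of sulfur dioxide from a 3-sulfolene to a diene. The reactant `CC(C)C[C:4]1=[C:5](Cl)[CH2:6][S:9](=O)(=O)[CH2:7]1` is a five-membered ring of four carbons and one sulfur, running C4, C5, C6, S9, C7 and back to C4. C4 and C5 carry no hydrogen. C6 and C7 are methylene groups, each with two hydrogens and each bonded to S9. C6 stands next to the chlorine-bearing C5, and C7 stands next to the isobutyl-bearing C4, and the two halves of the ring differ in this way as drawn. S9 bears two oxygens, each doubly bonded, and no atom carries a formal charge. The isobutyl group is joined to C4 through its own methylene carbon, and its branching carbon, with two methyl groups, stands one atom away from C4. Two bonds break, C6-S9 and C7-S9, and these are the two links between sulfur and carbon. S9 is left bonded to its two oxygens alone, as `O=S=O`. No bond forms between atoms that are apart in the reactant. C6-C5 rises to a double bond, C4-C7 rises to a double bond, and C5-C4 drops to a single bond. The ring is gone in the diene `[CH2:6]=[C:5](Cl)[C:4](=[CH2:7])CC(C)C`: C6 and C7 are now its methylene ends, and the inner carbons C5 and C4 bear the chlorine and the isobutyl group. Both barriers are electronic energies in the gas phase, counted from the reactant at its lowest located minimum, on geometries from B3LYP-D3(BJ)/def2-SVP. At M06-2X/def2-TZVP this step's barrier is 33.5 kcal/mol, at ωB97M-V/def2-TZVP 35.4 kcal/mol: a move by +1.9 kcal/mol. Among the 477 steps of its class computed alike the median move is +2.1 kcal/mol; between +1.7 kcal/mol and +2.7 kcal/mol lie eight of ten: this step lies inside that span. In eight of ten or more of these steps the class's median, added to the barrier at M06-2X/def2-TZVP, gave the barrier at ωB97M-V/def2-TZVP to within 0.6 kcal/mol: on a next step of the class computed alike allow for that much. Tried on this step: 35.6 kcal/mol expected, 35.4 kcal/mol found at ωB97M-V/def2-TZVP: off by 0.2 kcal/mol, inside the allowance.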